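`Br[C:8]#[N+:6][O-:3].COC(=O)[C:5](Cl)=[CH2:7]`

C8-C7 and O3-C5 have to be made in `Br[C:8]#[N+:6][O-:3].COC(=O)[C:5](Cl)=[CH2:7]>>COC(=O)[C@@:5]1(Cl)[O:3][N:6]=[C:8](Br)[CH2:7]1`, and these two are the new bonds. No pair of bonded atoms comes apart. C8-N6 drops to a double bond, and C7-C5 drops to a single bond. O3-N6 is drawn as a single bond on both sides.

What do the two reactants bring to these bonds? `[O-:3][N+:6]#[C:8]Br` is a chain of three atoms, C8, N6 and O3, with bromine on C8. C8 is joined to N6 by a triple bond, N6 bears a formal positive charge and O3 a formal negative one. `[CH2:7]=[C:5](Cl)C(=O)OC` is an alkene: C7 is its methylene end, and C5 carries chlorine and the methyl ester group.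

Which end of the chain meets which alkene carbon? As drawn, O3 binds C5, the carbon with chlorine and the ester group, and C8 binds the methylene carbon C7. Each end of the chain takes one alkene carbon, so a ring closes.

What does the product look like? `COC(=O)[C@:5]1(Cl)[CH2:7][C:8](Br)=[N:6][O:3]1` holds a ring of five atoms, in the sequence C5, O3, N6, C8, C7. Bromine stays on C8, which now has a double bond to N6. C5 has four different neighbours, chlorine, the ester carbon, O3 and C7, and is drawn with one configuration. Neither N6 nor O3 bears a formal charge any more.

What shape does the step pass through? In the transition state the ester carbonyl group is s-cis to the reacting C7-C5 double bond, and at the saddle point the reacting atoms C8, N6, O3, C5 and C7 form a ring of five atoms.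

How high is the barrier to that saddle point?

No structure was relaxed in a solvent: each number there rests on single points at the gas-phase geometries and is set against the gas phase; energies are electronic, at B3LYP-D3(BJ)/def2-SVP, the barrier counted from the complex of the two partners; 0.5 kcal/mol or less counts as about the same. The calculation gives the step a barrier of 9.9 kcal/mol in the gas phase.

Acetonitrile lowers the barrier by 0.4 kcal/mol in the conductor-like model and lowers it by 1.3 kcal/mol in SMD: the first counts as about the same as in the gas phase. Toluene lowers the barrier by 0.2 kcal/mol in the conductor-like model and lowers it by 0.8 kcal/mol in SMD: the first counts as about the same as in the gas phase. In the conductor-like model the barrier comes out about the same in acetonitrile and in toluene: 0.2 kcal/mol apart.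

By charge is meant the IAO charge. The labelled atoms are C8, N6 and O3 in `[O-:3][N+:6]#[C:8]Br`, with bromine on C8, and C7 and C5 in `[CH2:7]=[C:5](Cl)C(=O)OC`, with chlorine and the ester group on C5; at them C8-C7 and O3-C5 form, C8-N6 drops to a double bond and C7-C5 drops to a single bond. At the transition state the labelled atoms bear 0.20 e less charge, signs aside, than at the reactant end of the path. In every 100 steps computed alike whose labelled atoms bear over 0.10 e less charge, signs aside, at the transition state, acetonitrile in the conductor-like model lowers the barrier in 31, raises it in 33 and leaves it about the same in 36: this step belongs to the 36 with about the same barrier; in SMD acetonitrile lowers this step's barrier.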